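How high is the barrier for this step? I turn to the drawing. `CO[C@@H](Cc1ccc(F)cc1)C[C:2](CCc1ccccc1)=[O:1].[RuH:4]<-1<-2<-3<-4<-5<-6([O]CC[NH:5]6C)<-[cH]6[cH]1[cH]5[cH]2[cH]4[cH]63>>CO[C@@H](Cc1ccc(F)cc1)C[C@H:2](CCc1ccccc1)[OH:1].[Ru:4]<-1<-2<-3<-4<-56(<-[cH]7[cH]1[cH]5[cH]4[cH]2[cH]37)[N:5](CC[O]6)C`

What happens here is the reduction of a carbonyl group by a ruthenium hydride and the amine bound beside it. The ligands on Ru4 at the start include benzene and an amino alkoxide. Both geometries and energies were computed with a neural network potential named OrbMol v2. I read the metal first. Ru4 carries the hydride H4, and N5 carries the proton H5 and a methyl group. An ethylene bridge ties N5 to the alkoxide oxygen. The ketone carbon C2 bears a phenethyl chain and a branched chain with a methoxy group and a fluorobenzyl group. As the drawing has it, C2-H4 and O1-H5 form, and Ru4-H4 and N5-H5 break.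

The forecaster had the drawing, the kind of step, the method and a note on the starting form, but no number. The forecaster judged H4 strongly hydridic, the metal being electron-rich, and it reasoned that N5-H5 was acidic enough to donate a hydrogen bond to O1. It expected a pre-organised complex at the start, whose attraction was not recovered and added a little to the barrier. It pictured a concerted but uneven step, with H4 reaching C2 first and the charged O1 pulling H5 across later. It reasoned that the ring of Ru4, H4, C2, O1, H5 and N5 needed little reorganisation, which argued for a small barrier. Against this it weighed a dialkyl ketone carbon, less electrophilic than an aldehyde carbon and crowded by both chains. It also expected only a moderate stretch of Ru4-H4 and a long C2-H4, a saddle of intermediate character.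

Now the results. The two drawn molecules form one complex at the start and at the end. OrbMol v2 approximates ωB97M-V/def2-TZVPD, and a small network trained at this level on similar steps corrected its electronic energies. The electronic energies hold no zero-point energy, while a hydrogen moves in this step. The zero is the starting form, with gas-phase electronic energy. The step passes through a saddle point 14.0 kcal/mol above the start. Only one starting arrangement and conformer of the partners was followed. Counted from the start, the final form is 1.0 kcal/mol higher. For the barrier the forecast stood at 9.0 kcal/mol, 5.0 kcal/mol too low.

Now the geometry. At the transition state the hydride lies nearer to carbon than to the metal but still bridges both, and the proton is on the move. I take the hydride first. C2-H4 stands at 1.19 Å in the transition structure, and Ru4-H4 comes to 1.99 Å at the saddle. Then the proton. N5-H5 is 1.15 Å at the saddle point, and O1-H5 comes to 1.38 Å at the transition state. The angle Ru4-H4-C2 is 152° at the transition state, and the angle N5-H5-O1 is 171° at the saddle. O1-C2 measures 1.34 Å at the saddle point, and Ru4-N5 reads 2.10 Å at the saddle point. For C2-H4 in the transition structure the forecast stood at 1.55 Å, 0.36 Å too long. For Ru4-H4 in the transition structure the forecast came to 1.73 Å, 0.26 Å too short. No bond lengths are given for the start and the end, as too few were checked. A stop on the way, at an ion pair in which only the hydride has moved, is not ruled out by this method, and it would mean a second saddle point.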